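`c1ccc([C:7]#[N+:8][S-:3])cc1.CCC[CH:6]=[CH2:9]`

This case opens with the drawing: the groups on the reacting atoms are few and plain. In the first reactant, C7 bears a phenyl ring and is drawn with a triple bond to N8, which holds a formal positive charge. S3 is bonded to N8 alone and holds the formal negative charge. The other reactant is a terminal alkene: C6 carries a propyl chain and one hydrogen, while C9 is a methylene end with two hydrogens and no further group. The reaction as drawn is `c1ccc([C:7]#[N+:8][S-:3])cc1.CCC[CH:6]=[CH2:9]>>CCC[C@H:6]1[C:7](c2ccccc2)=[N:8][S:3][CH2:9]1`. As drawn, from left to right, this step is a 1,3-dipolar cycloaddition of a nitrile sulfide to an alkene.

Reading the two sides against each other, C7 and S3 are the ends of the chain C7, N8, S3, and C6 and C9 are the two alkene carbons. Two bonds form: C7-C6 and S3-C9. In the same step C6-C9 drops to a single bond, while C7-N8, drawn triple on the left, stands double on the right. The product as drawn holds a ring of five atoms, with sulfur and nitrogen neighbours in it. The phenyl ring stays on C7 and the propyl chain stays on C6, now neighbouring ring atoms, and the product carries no formal charges.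

What the drawing leaves open is the energy: the height of the climb and the place of the transition state on the path. For what comes next, here the level is B3LYP-D3(BJ)/def2-SVP in the gas phase, energies are told in electronic energy and a barrier is measured from the complex of the two partners, save where something else is named. The bond orders are of Wiberg's kind, in the IAO basis.

Along the path the atoms to look at are C7 with C6 and S3 with C9: in the calculation, 26% of the way along the stretch of the path in which the bonds change, the electronic energy at B3LYP-D3(BJ)/def2-SVP in the gas phase lies 11.8 kcal/mol above the complex of the two partners; C7-C6 measures 2.43 Å (bond order 0.15), S3-C9 measures 2.82 Å (0.15). How high is the barrier on this path? The calculation gives a barrier of 13.0 kcal/mol in electronic energy above the complex of the two partners at B3LYP-D3(BJ)/def2-SVP in the gas phase. Beside it stands a barrier of 15.7 kcal/mol in electronic energy above the complex of the two partners at ωB97M-V/def2-TZVP//B3LYP-D3(BJ)/def2-SVP in the gas phase.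

Where does the transition state lie? The transition state is reached at 39% of the stretch of the path in which the bonds change. How far have the two forming bonds changed at that point? The two forming bonds have made 28% of their change in bond order at the transition state, on average: by that measure (under 40% early, over 60% late) it is early; where it lies on the way, in per cent of the stretch, is another measure. The path runs in one stage.

The next point of the computed path concerns the same atoms, C7 with C6 and S3 with C9: 73% of the way along the stretch of the path in which the bonds change, the electronic energy at B3LYP-D3(BJ)/def2-SVP in the gas phase lies 3.1 kcal/mol below the complex of the two partners; C7-C6 measures 1.80 Å (bond order 0.80), S3-C9 measures 2.40 Å (0.72). From the point at 73% of that stretch the energy has 33.6 kcal/mol yet to fall to the minimum at the product end of the path. The calculation assigns the step a -36.7 kcal/mol reaction energy in electronic energy between the minima at the two ends of the path at B3LYP-D3(BJ)/def2-SVP in the gas phase. With the geometries unchanged, a better level, ωB97M-V/def2-TZVP, gives this step a reaction energy of -46.3 kcal/mol.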